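`CC(C)[C:5]#[CH:7].C[B:8](Cl)[Cl:9]`

Bonds C7-B8 and C5-Cl9 have to be made and B8-Cl9 has to be broken in `CC(C)[C:5]#[CH:7].C[B:8](Cl)[Cl:9]>>CC(C)/[C:5](=[CH:7]/[B:8](C)Cl)[Cl:9]`. As drawn, from left to right, this step is a haloboration of an alkyne, boron and the halogen adding to one side over four centres.

What are the two molecules? One is a terminal alkyne: C5 and C7 share the triple bond, C5 carries an isopropyl group and C7 one hydrogen. The other is a borane with three substituents on B8: one methyl group and two chlorines, of which Cl9 is the one that passes to C5.

What is new in the product? C7 now bears B8 and its hydrogen, and C5 bears Cl9 and the isopropyl group, joined by a C7-C5 double bond in place of the triple bond. B8 and Cl9 stand cis across that double bond.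

Electronic energies in the gas phase, barriers from the separated molecules; both levels on geometries from B3LYP-D3(BJ)/def2-SVP. From B3LYP/def2-SVP to B3LYP-D3(BJ)/def2-SVP this step's barrier goes from 16.0 kcal/mol to 8.7 kcal/mol: by -7.3 kcal/mol. Of its class 53 steps are computed alike: for them that move has a median of -8.0 kcal/mol, and eight of ten lie between -10.4 kcal/mol and -6.1 kcal/mol: this step lies inside that span. The rule to carry over to a next step of this class computed alike: barrier at B3LYP/def2-SVP plus the class's median gives the barrier at B3LYP-D3(BJ)/def2-SVP, within 2.4 kcal/mol for eight of ten or more of the steps counted. If nothing is added, this step's barrier at B3LYP/def2-SVP is 7.3 kcal/mol off the one at B3LYP-D3(BJ)/def2-SVP; once the median is added the distance is 0.7 kcal/mol (the sum: 8.0 kcal/mol): within the allowance. This step does not belong to the 53 steps counted.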